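How high is the barrier for `CC[C:4]#[N+:1][CH2-:6].CC(C)[C:5]#[C:2]C>>CC[C:4]1=[N:1][CH2:6][C:5](C(C)C)=[C:2]1C`, and what does its transition state look like?

Seeing these structures, the forecaster pictured a nitrile ylide with a high-lying occupied orbital and its carbanion end at C6. As drawn, from left to right, this step is a 1,3-dipolar cycloaddition of a nitrile ylide to an alkyne. Partner A is `[CH2-:6][N+:1]#[C:4]CC`, which bears N1, C4 and C6, and partner B is `C[C:2]#[C:5]C(C)C`, which bears C2 and C5.

Let us read the drawing atom by atom. In partner A, N1 stands between C4, which bears the ethyl group, and the methylene end C6. In partner B, a triple bond joins C5, which bears the isopropyl group, to C2, which bears the methyl group. Two new bonds form, C4-C2 and C6-C5. The drawn product holds a five-membered ring.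

Now take the forecaster's reasoning one step at a time. The forecaster reasoned that C6 would act as the nucleophilic carbon (probably a mistake, since the more nucleophilic end of such an ylide is usually the nitrile carbon, C4), and that C4 would be more reluctant to rehybridise. It concluded that C6-C5 should be the shorter of the two forming bonds at the transition state, and that C4-C2 should be the longer. The forecaster expected a large release of energy on building the conjugated ring, and it inferred an early transition state with both forming bonds still long. The forecaster judged that an alkyne with only alkyl groups would be unactivated and would push the barrier up. It reasoned that the reactivity of the ylide would hold that rise in check. Bringing two molecules together should add a further cost in free energy.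

Now let us go to the calculation, which locates a saddle point with a single imaginary frequency of 322i cm-1. The optimised structure has C6-C5 at 2.50 Å at the transition state. The forecast of 2.25 Å for C6-C5 was 0.25 Å too short. The other forming bond comes out with C4-C2 at 2.45 Å. The forecast of 2.55 Å for C4-C2 was 0.10 Å too long, which counts as a hit. For scale, the ring in the product has C6-C5 at 1.51 Å at the product end of the path and C4-C2 at 1.49 Å.

How far have these bonds come? Charges are IAO charges and bond orders are Wiberg bond orders in the IAO basis, at B3LYP-D3(BJ)/def2-SVP. The two new contacts show C6-C5 with a bond order of 0.20 at the transition state and C4-C2 with a bond order of 0.20. Inside the partners, the same structure has C2-C5 with a bond order of 2.58 and C6-N1 with a bond order of 1.46. In terms of progress, C6-C5 stands at 20% of its change in bond order, and C4-C2 stands at 18% of its change in bond order. The two forming bonds have made 19% of their change in bond order on average. The blind forecast that the transition state would be early holds: the saddle point is early. Comparing the pair, C6-C5 and C4-C2 are about equally far along at the transition state, with a synchronicity of 0.97 at the transition state. The path has a single stage.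

Charge moves between the partners as well: partner A has given up 0.10 e of charge at the transition state, and partner B has taken up 0.10 e of charge at the transition state. The frontier orbitals come next, and here the gap from the HOMO of partner A to the LUMO of partner B at B3LYP-D3(BJ)/def2-SVP, 6.5 eV, and the gap from the HOMO of partner B to the LUMO of partner A at B3LYP-D3(BJ)/def2-SVP, 6.7 eV, are about the same.

That leaves your question of height. Unless something else is named, barriers are counted from the separated molecules and given in free energy (harmonic, 1 M), in the gas phase, at ωB97M-V/def2-TZVP//B3LYP-D3(BJ)/def2-SVP. On the cost of deforming the partners, the electronic distortion energy of partner B at B3LYP-D3(BJ)/def2-SVP in the gas phase, 9.0 kcal/mol, is smaller than that of partner A, 10.3 kcal/mol. The answering term is an electronic interaction energy of -10.5 kcal/mol between the two distorted partners at the transition state at B3LYP-D3(BJ)/def2-SVP in the gas phase. The whole step comes with a reaction energy of -77.5 kcal/mol at ωB97M-V/def2-TZVP//B3LYP-D3(BJ)/def2-SVP in the gas phase, in free energy (harmonic, 1 M), between the separate, relaxed molecules of the two sides. A first figure for the climb is an 8.7 kcal/mol barrier at B3LYP-D3(BJ)/def2-SVP in the gas phase, in electronic energy, above the separated molecules. The figure that answers you is a 22.9 kcal/mol barrier at ωB97M-V/def2-TZVP//B3LYP-D3(BJ)/def2-SVP in the gas phase, in free energy (harmonic, 1 M), above the separated molecules. The blind forecast of 22.0 kcal/mol for the barrier in free energy (harmonic, 1 M) above the separated molecules at ωB97M-V/def2-TZVP//B3LYP-D3(BJ)/def2-SVP in the gas phase was 0.9 kcal/mol too low, which counts as a hit.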